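`C[S:9]CCC1CC1.C[C:7](=[O:1])[O:4][OH:6]`

The sulfur S9 carries a methyl group on one side and, on the other, a chain of two methylene groups that ends in a cyclopropyl ring. That ring has three carbon atoms, and none of its bonds stands among those that change. In the peracid, C7 bears a methyl group and the doubly bonded O1. O4 links C7 to O6, and O6 carries H6. Written out with labels, the reaction is `C[S:9]CCC1CC1.C[C:7](=[O:1])[O:4][OH:6]>>C[S@@:9](CCC1CC1)=[O:6].C[C:7]([OH:1])=[O:4]`. As drawn, from left to right, this step is an oxidation of a sulfide or thiophene at sulfur by a peracid. The barrier is computed for the neutral sulfide and the neutral peracid in the gas phase, so it gives no rate, and this step alone does not show how a sulfide compares with its sulfoxide.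

Two bonds form and two break: S9-O6 and H6-O1 form, O6-H6 and O6-O4 break. In the same drawing, O4-C7 rises to a double bond and C7-O1 drops to a single bond. The labels show O6 as the oxygen that ends on sulfur, while O1 and O4 stay on C7, and H6 moves from O6 to O1.

The forecaster reasoned that S9 would be strongly nucleophilic and the change very exothermic. The forecaster concluded that these two features should keep the barrier above the complex down. They should also place the transition state early, with S9-O6 still long and O6-O4 only moderately stretched. The forecaster reasoned that H6 would already be in contact with O1 in the complex, so the H6-O1 contact should change before O6-H6. The oxygen transfer would then come around the transition state, and the proton relay would follow in a later part of the same descent. The path should therefore run in two stages through a single transition state.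

What follows is electronic energy at B3LYP-D3(BJ)/def2-SVP in the gas phase, with each barrier counted from the complex of the two partners, wherever nothing else is named. Bond orders are Wiberg bond orders in the IAO basis. Where does the transition state lie? 36% of the stretch of the path in which the bonds change lies before the transition state. For the bonds around O6 and for H6-O1, the point at 36% of the stretch of the path in which the bonds change has an electronic energy at B3LYP-D3(BJ)/def2-SVP in the gas phase of 10.1 kcal/mol above the complex of the two partners, with 2.16 Å for S9-O6 (bond order 0.44), 1.71 Å for H6-O1 (0.12), 1.00 Å for O6-H6 (0.74), 1.82 Å for O6-O4 (0.51). As for the place of the saddle point, the blind forecast that the transition state would be early holds: judged by how far the bond changes have come at the transition state, 25% on average (under 40% early, over 60% late), the transition state is early; the per cent of the stretch says where it lies on the way, which is another measure.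

For this saddle point, the calculation gives a 17.9 kcal/mol barrier in electronic energy above the complex of the two partners at ωB97M-V/def2-TZVP//B3LYP-D3(BJ)/def2-SVP in the gas phase. Beside it stands a 10.1 kcal/mol barrier in electronic energy above the complex of the two partners at B3LYP-D3(BJ)/def2-SVP in the gas phase. The blind forecast of 13.0 kcal/mol for the barrier in electronic energy above the complex of the two partners at B3LYP-D3(BJ)/def2-SVP in the gas phase came out 2.9 kcal/mol too high.

Do the bonds change together or one after the other? Along the path S9-O6 changes before H6-O1. Along the path O6-O4 changes before O6-H6. At H6, H6-O1 reaches half of its change at 90% of the stretch of the path in which the bonds change, and O6-H6 reaches half of its change at 90% of that stretch. Concerning the sequence at this atom, the blind forecast that H6-O1 would change before O6-H6 along the path does not hold: along the path H6-O1 and O6-H6 change together. The forecast that the path would run in two stages does not hold: the path runs in one stage.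

Turning once more to S9-O6 and O6-O4, the point at 73% of the stretch of the path in which the bonds change has an electronic energy at B3LYP-D3(BJ)/def2-SVP in the gas phase of 2.4 kcal/mol above the complex of the two partners, with 1.79 Å for S9-O6 (bond order 0.83), 1.60 Å for H6-O1 (0.21), 1.06 Å for O6-H6 (0.64), 2.17 Å for O6-O4 (0.15). The point at 73% of that stretch is not the path's end: its energy stands 47.4 kcal/mol above the minimum at the product end of the path. The step has a -45.0 kcal/mol reaction energy in electronic energy between the minima at the two ends of the path at B3LYP-D3(BJ)/def2-SVP in the gas phase. A basis as small as def2-SVP describes oxidised sulfur poorly. For steps of this kind the more reliable ωB97M-V/def2-TZVP puts the reaction energy about 10 kcal/mol lower than B3LYP-D3(BJ)/def2-SVP does, which would make it about -55 kcal/mol for this step.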